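The forecaster could see the two drawn structures, the list of bonds that change, and the level and medium of the calculation; it could see no energy, no length and no bond order. The reactant is `C[C:8]1(O)[N:2]=[C:9](C)[CH:1]1C`, a ring of four atoms: C8, N2, C9 and C1. C8 bears a methyl group and a hydroxyl group, C9 a methyl group, and C1 a methyl group and a hydrogen. In the ring N2 is doubly bonded to C9. The product is `C/[C:8](O)=[N:2]/[C:9](C)=[CH:1]\C`, an open chain made of the same four atoms. Between the two drawings C8-C1 breaks, C8-N2 rises to a double bond, C9-N2 drops to a single bond, and C9-C1 rises to a double bond. The reacting atoms at the transition state form a ring of four atoms.

From these structures the forecaster reasoned toward a barrier by comparison with an all-carbon ring of the same size. It reasoned that the hydroxyl group on C8 would stabilise the character that C8 takes on as its bond to C1 lengthens. The lone pair on N2 was thought to assist as well, by taking up electron density, but that premise is mistaken: a lone pair is already filled, so it can give electron density but not take it up. The methyl groups were expected to add only mild stabilisation to the new double bonds. The forecaster concluded that the nitrogen and the hydroxyl group should bring the barrier below that of the all-carbon case. For the geometry, the forecaster pictured the C8-C1 bond stretched well beyond its ring value at the transition state. The forecaster expected the product to lie below the reactant, through relief of the small ring and the gain of conjugation. The forecaster inferred that the transition state should therefore not be late, and it judged that the position would be central.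

Now to what the calculation gives, geometry and bonding before energy. A note on terms: by bond order is meant the Wiberg bond order in the IAO basis, by charge the IAO charge, at B3LYP-D3(BJ)/def2-SVP on the data set's geometries. The saddle point shows C8-C1 measuring 2.20 Å at the transition state and C8-C1 with a bond order of 0.46. On how far this bond has changed: C8-C1 has made 53% of its change in bond order. Around the rest of the ring the calculation gives C8-N2 with a bond order of 1.28, C9-N2 with a bond order of 1.51 and C9-C1 with a bond order of 1.30. On the two atoms of the breaking bond it gives a charge of 0.37 e on C8 and a charge of -0.25 e on C1.

The question of height comes next, and a convention is needed for it: what follows is electronic energy at B3LYP-D3/TZVP in the gas phase wherever nothing else is named, with each barrier counted from the reactant as the data set optimised it on its own. The RGD1 data set gives the energies, at B3LYP-D3/TZVP; ours, on the set's geometries, are the bond orders and charges, at B3LYP-D3(BJ)/def2-SVP; the set assigned the saddle point to this reaction with a trained classifier, and it reports no path followed from it at a DFT level. The data set lists this step in the opposite direction: the side told here as the reactant is the one that it lists as the product, and the barrier told here is counted from the data set's own energies of the saddle point and of that side. For the ring opening the calculation gives a 43.0 kcal/mol barrier in electronic energy at B3LYP-D3/TZVP in the gas phase (above the reactant as the data set optimised it on its own). For the balance between the two sides it gives a -11.2 kcal/mol reaction energy in electronic energy at B3LYP-D3/TZVP in the gas phase (between the molecules of the two sides, each as the data set optimised it on its own). The back reaction, closure of the chain to the ring, has a reverse barrier in electronic energy at B3LYP-D3/TZVP in the gas phase (above the product as the data set optimised it on its own) that comes to 54.2 kcal/mol.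

The verdicts can now be taken item by item. On the height of the barrier: the blind forecast of 27.0 kcal/mol for the barrier in electronic energy at B3LYP-D3/TZVP in the gas phase (above the reactant as the data set optimised it on its own) lies 16.0 kcal/mol under the calculated value. On the length of the breaking bond: the blind forecast of 2.08 Å for C8-C1 at the transition state is 0.12 Å shorter than the calculated value and counts as a hit. On the position of the transition state: the blind forecast that the transition state would be central holds: this is a central transition state.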